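On seeing `CC(C)[N-:4]/[N+:2](C)=[N:7]/C.CC(=O)[C:1]#[CH:9]>>CC(=O)[C:1]1=[CH:9][N:7](C)[N:2](C)[N:4]1C(C)C` the forecaster thought of a three-nitrogen chain closing onto an alkyne across its two ends. As drawn, from left to right, this step is a 1,3-dipolar cycloaddition of an azimine to an alkyne. Partner A is `C/[N:7]=[N+:2](\C)[N-:4]C(C)C`, which bears N2, N4 and N7, and partner B is `[CH:9]#[C:1]C(C)=O`, which bears C1 and C9. As drawn, N4 carries the isopropyl group and the formal negative charge, N2 carries a methyl group and the formal positive charge, and N7 carries a methyl group and is double-bonded to N2. In partner B a triple bond joins C1, which bears the acetyl group, to the terminal carbon C9. Two bonds form, N7-C9 and N4-C1, so a five-membered ring closes, with N2 between N4 and N7 and a double bond between C1 and C9. N7-N2 drops to a single bond.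

The forecaster reasoned that N4 would be the most nucleophilic end of the chain and that C9 would be the electrophilic carbon of the alkyne. To the forecaster this pairing would be the less natural one, since N4 would be sent to C1. The forecaster argued that the isopropyl group on N4 would have to approach a carbon already carrying the acetyl group, and that this bond would form against the polarity of the alkyne. N7-C9 should come easily, joining the less nucleophilic nitrogen to the terminal carbon. The forecaster expected N7-C9 to be the shorter and more advanced contact, and expected N4-C1 to trail it. The forecaster judged that a reactive dipole and a good alkyne partner should keep the barrier down, and that the mismatched pairing should push it up again. The forecaster reasoned that a strongly exothermic closure would pull the saddle point toward the start of the path. The forecaster concluded that the partial progress of N7-C9 would make the transition state central.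

The separate molecules are the place to begin. Partner A has the HOMO of partner A at -5.6 eV at B3LYP-D3(BJ)/def2-SVP and the LUMO of partner A at -0.6 eV at B3LYP-D3(BJ)/def2-SVP. Partner B has the HOMO of partner B at -7.4 eV at B3LYP-D3(BJ)/def2-SVP and the LUMO of partner B at -1.8 eV at B3LYP-D3(BJ)/def2-SVP. Across the pair, the gap from the HOMO of partner B to the LUMO of partner A at B3LYP-D3(BJ)/def2-SVP, 6.8 eV, is larger than the gap from the HOMO of partner A to the LUMO of partner B at B3LYP-D3(BJ)/def2-SVP, 3.8 eV.

The saddle point itself carries a single imaginary frequency of 383i cm-1. The optimised structure has N7-C9 at 1.87 Å at the transition state. The forecast of 2.15 Å for N7-C9 came out 0.28 Å too long. The finished ring has N7-C9 at 1.37 Å at the product end of the path. On the other side of the ring, the saddle point has N4-C1 at 2.65 Å at the transition state. The forecast of 2.30 Å for N4-C1 came out 0.35 Å too short. The finished ring has N4-C1 at 1.45 Å at the product end of the path. In the motion across the saddle, of the stretching of the two forming bonds in the imaginary mode, N7-C9 makes up 90%.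

How far have the bonds come? The bond orders are of Wiberg's kind, in the IAO basis and the charges are IAO charges, at B3LYP-D3(BJ)/def2-SVP. The two new contacts stand at an N7-C9 bond order of 0.48 at the transition state and an N4-C1 bond order of 0.16. The bonds already present show an N7-N2 bond order of 1.22, a C9-C1 bond order of 2.37 and an N2-N4 bond order of 1.45. N7-C9 has made 40% of its change in bond order, while N4-C1 has made 16% of its change in bond order. The two forming bonds have made 28% of their change in bond order on average. The saddle point has a synchronicity of 0.57 at the transition state. The blind forecast that the transition state would be central does not hold: the saddle point is early. Along the path the bonds change in one stage, and along the path N7-C9 changes before N4-C1.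

Charge passes between the two molecules on the way up. Partner A has given up 0.25 e of charge at the transition state, and partner B has taken up 0.25 e of charge at the transition state. At N7 the path shows -0.34 e on N7 at the reactant end of the path and then -0.22 e on N7 at the transition state. At N4 it shows -0.32 e on N4 at the reactant end of the path and then -0.22 e on N4 at the transition state. At C9 it shows -0.17 e on C9 at the reactant end of the path and then -0.16 e on C9 at the transition state. At C1 it shows -0.07 e on C1 at the reactant end of the path and then -0.15 e on C1 at the transition state.

The energy of the step remains. What follows is electronic energy at ωB97M-V/def2-TZVP on geometries from B3LYP-D3(BJ)/def2-SVP in the gas phase wherever nothing else is named, with each barrier counted from the complex of the two partners. The ring closure comes with a reaction energy of -53.1 kcal/mol in electronic energy between the minima at the two ends of the path at ωB97M-V/def2-TZVP//B3LYP-D3(BJ)/def2-SVP in the gas phase. The climb to the saddle point comes out as a 16.1 kcal/mol barrier in electronic energy above the complex of the two partners at ωB97M-V/def2-TZVP//B3LYP-D3(BJ)/def2-SVP in the gas phase. The blind forecast of 14.0 kcal/mol for the barrier in electronic energy above the complex of the two partners at ωB97M-V/def2-TZVP//B3LYP-D3(BJ)/def2-SVP in the gas phase came out 2.1 kcal/mol too low.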